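I start with the drawing: `Fc1ccc(-c2ccc3[c:7]([C:6](=[O:1])[O-:10])[n:3][o:4][c:8]3c2)cc1>>[O:1]=[C:6]=[O:10].Fc1ccc(-c2ccc([C:7]#[N:3])[c:8]([O-:4])c2)cc1`. The carboxylate group stands on C7. Its carbon is C6, and O10 carries the negative charge. C7 is bonded to N3, N3 is bonded to O4, and O4 is bonded to C8. The molecule has a five-membered ring fused to a benzene ring. A fluorophenyl group stands on that benzene ring. Two bonds must break: C6-C7 and N3-O4. On the right of the arrow, O1, C6 and O10 are carbon dioxide. C7 and N3 are the cyano group. O4 carries the negative charge and stays on C8.

The step drawn here, read from left to right, is a Kemp decarboxylation, in which a 1,2-benzisoxazole-3-carboxylate loses carbon dioxide as the N-O bond breaks, drawn as one step.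

I now have four questions. How high is the climb to the saddle point? What becomes of that height when I change the kind of energy? From which point do I count it? Where does the step lead?

I fix the frame before I touch any energy. The level is ωB97M-V/def2-TZVP//B3LYP-D3(BJ)/ma-def2-SVP (with p functions on hydrogen) in a conductor-like polarizable continuum model of acetonitrile, the energies are given in electronic energy and a barrier is counted from the reactant at its lowest located minimum, unless something else is named; the geometries were optimised in that medium too.

I begin with the bare electronic energy. The calculation gives the step a barrier of 28.2 kcal/mol in electronic energy above the reactant at its lowest located minimum at ωB97M-V/def2-TZVP//B3LYP-D3(BJ)/ma-def2-SVP (with p functions on hydrogen) in a conductor-like polarizable continuum model of acetonitrile.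

Now I go through the kinds of energy one at a time. Every molecule keeps some vibrational energy even in its lowest vibrational state, and that residual energy is the zero-point energy. With that term in, the step has a barrier of 25.3 kcal/mol in electronic energy with zero-point energy above the reactant at its lowest located minimum at ωB97M-V/def2-TZVP//B3LYP-D3(BJ)/ma-def2-SVP (with p functions on hydrogen) in a conductor-like polarizable continuum model of acetonitrile. Seen as a shift, going from electronic energy to electronic energy with zero-point energy at B3LYP-D3(BJ)/ma-def2-SVP (with p functions on hydrogen) in a conductor-like polarizable continuum model of acetonitrile lowers the barrier, counted from the reactant at its lowest located minimum, by 2.9 kcal/mol.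

Enthalpy is my next stop, and there the step has a barrier of 25.8 kcal/mol in enthalpy above the reactant at its lowest located minimum at ωB97M-V/def2-TZVP//B3LYP-D3(BJ)/ma-def2-SVP (with p functions on hydrogen) in a conductor-like polarizable continuum model of acetonitrile.

I move on to free energy, where the computed step has a barrier of 24.9 kcal/mol in free energy (harmonic, 1 atm) above the reactant at its lowest located minimum at ωB97M-V/def2-TZVP//B3LYP-D3(BJ)/ma-def2-SVP (with p functions on hydrogen) in a conductor-like polarizable continuum model of acetonitrile. I switch the treatment of the low modes and note a barrier of 24.9 kcal/mol in free energy (low modes after Grimme, 1 atm) above the reactant at its lowest located minimum at ωB97M-V/def2-TZVP//B3LYP-D3(BJ)/ma-def2-SVP (with p functions on hydrogen) in a conductor-like polarizable continuum model of acetonitrile. I go back to the harmonic treatment, switch the standard state, and note a barrier of 24.9 kcal/mol in free energy (harmonic, 1 M) above the reactant at its lowest located minimum at ωB97M-V/def2-TZVP//B3LYP-D3(BJ)/ma-def2-SVP (with p functions on hydrogen) in a conductor-like polarizable continuum model of acetonitrile. I make both switches and note a barrier of 24.9 kcal/mol in free energy (low modes after Grimme, 1 M) above the reactant at its lowest located minimum at ωB97M-V/def2-TZVP//B3LYP-D3(BJ)/ma-def2-SVP (with p functions on hydrogen) in a conductor-like polarizable continuum model of acetonitrile.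

That settles the kinds of energy, so I turn to the starting point. One anion stands on the left of the arrow, so I have no pair of partners to separate. The path still has a minimum of its own at the reactant end. Counted from there, the step has a barrier of 28.2 kcal/mol in electronic energy above the minimum at the reactant end of the path at ωB97M-V/def2-TZVP//B3LYP-D3(BJ)/ma-def2-SVP (with p functions on hydrogen) in a conductor-like polarizable continuum model of acetonitrile.

Last, I look at where the step leads.

The step has a reaction energy that comes to -24.7 kcal/mol in electronic energy between the minima at the two ends of the path at ωB97M-V/def2-TZVP//B3LYP-D3(BJ)/ma-def2-SVP (with p functions on hydrogen) in a conductor-like polarizable continuum model of acetonitrile.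

The step also shows a reaction energy that comes to -23.0 kcal/mol in electronic energy between the minima at the two ends of the path at B3LYP-D3(BJ)/ma-def2-SVP (with p functions on hydrogen) in a conductor-like polarizable continuum model of acetonitrile.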